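`c1cncc(-[c:11]2[n:3][n:5][cH:6][n:7][n:4]2)c1.[CH:1]#[CH:8]`

Two new bonds, C11-C1 and C6-C8, have to be made in `c1cncc(-[c:11]2[n:3][n:5][cH:6][n:7][n:4]2)c1.[CH:1]#[CH:8]>>c1cncc([C@@:11]23[N:3]=[N:5][C@@H:6]([N:7]=[N:4]2)[CH:8]=[CH:1]3)c1`; which others change, and how high is the barrier of this step?

The step drawn here, read from left to right, is a Diels-Alder reaction of an azine with an alkyne.

Start with the bonds. C11-C1 and C6-C8 are the two that form, and none of the drawn bonds breaks. The larger molecule is a tetrazine, a six-membered ring of C11, N3, N5, C6, N7 and N4, with C11 and C6 opposite one another. C11 carries a pyridine ring, attached through the pyridine carbon two bonds from its nitrogen, and C6 carries a hydrogen. The second molecule is acetylene, whose C1 and C8 each carry one hydrogen and share a triple bond. In the tetrazine ring, each of C11-N3, C11-N4, N5-C6 and N7-C6 drops to a single bond, while N3-N5 and N4-N7 each rise to a double bond. C1-C8 drops to a double bond. What is new in the product is a bicyclic skeleton: C11 and C6 are linked by three bridges of two atoms each, N3-N5, N4-N7 and C1-C8. C11 now bears the pyridine ring, N3, N4 and C1, and C6 bears its hydrogen, N5, N7 and C8.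

In this class two molecules meet at the saddle point; its barriers here are measured from the separated molecules, at B3LYP-D3(BJ)/def2-SVP, on that level's own geometries and harmonic frequencies, each gas ideal at 1 atm, 298.15 K. From electronic to Gibbs free energy a barrier adds three changes: zero-point energy, thermal enthalpy, and entropy times minus the temperature. This step shows 14.2 kcal/mol as electronic barrier and 26.0 kcal/mol in free energy, hence a correction of +11.8 kcal/mol. +11.8 kcal/mol is the entropy term by itself: where two molecules moved and turned freely, one unit does so at the saddle point, and the rest has become vibration. Over 182 counted steps of the class: a median correction of +14.5 kcal/mol, +12.5 kcal/mol to +16.4 kcal/mol for four in five; this step's correction lies under that range. Expect a further step's barrier in free energy to be its electronic barrier plus 14.5 kcal/mol, with a margin of 2.0 kcal/mol, as in at least four of five counted steps of the class. 14.2 kcal/mol plus 14.5 kcal/mol makes 28.7 kcal/mol; computed: 26.0 kcal/mol; the gap, 2.7 kcal/mol, lies outside the margin.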